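Two bonds have to be broken in `CCC(=O)[C:8]1=[C:2](Cl)[CH2:4][C:5](=[O:9])[CH2:3]1>>CCC(=O)[C:8]([C:2](Cl)=[CH2:4])=[CH2:3].[C-:5]#[O+:9]`: C4-C5 and C3-C5. As drawn, from left to right, this step is a cheletropic loss of carbon monoxide from a cyclic ketone to a diene. The reactant `CCC(=O)[C:8]1=[C:2](Cl)[CH2:4][C:5](=[O:9])[CH2:3]1` is a five-membered carbon ring. C5 is its ketone carbon, double-bonded to O9, and it stands between two methylene carbons, C4 and C3. The other two ring atoms, C2 and C8, are joined by the ring's double bond. C4 is bonded to C2 and C3 is bonded to C8, so each methylene carbon links C5 to one end of that double bond. C2 bears a chlorine atom. C8 bears a propanoyl group, a side chain with a ketone carbonyl of its own, and none of the bonds in that side chain changes. No hydrogen atom changes place either: C4 and C3 carry two hydrogens each on both sides of the arrow. One molecule goes in and two come out. C4-C5 breaks and C3-C5 breaks, so C5 leaves the ring with O9 attached. That fragment is carbon monoxide, `[C-:5]#[O+:9]`, and the C5-O9 bond rises to a triple bond. The other product, `[CH2:4]=[C:2](Cl)[C:8](=[CH2:3])C(=O)CC`, has no ring: it is an open chain of four carbons, with C2 and C8 in the middle. C4-C2 rises to a double bond, C8-C3 rises to a double bond, and C2-C8 drops to a single bond. C4 and C3 are now methylene ends, C2 holds its chlorine atom and C8 holds its propanoyl group. Electronic energies in the gas phase, barriers from the reactant at its lowest located minimum; both levels on geometries from B3LYP-D3(BJ)/def2-SVP. From B3LYP-D3(BJ)/def2-SVP to B3LYP-D3(BJ)/def2-TZVP this step's barrier goes from 56.6 kcal/mol to 52.9 kcal/mol: by -3.7 kcal/mol. Of its class 378 steps are computed alike: for them that move has a median of -3.5 kcal/mol, and eight of ten lie between -4.0 kcal/mol and -2.7 kcal/mol: this step lies inside that span. What to allow for on a next step of this class computed alike: 0.8 kcal/mol around the barrier at B3LYP-D3(BJ)/def2-SVP with the class's median added, as in eight of ten or more of these steps. Tried on this step: 53.1 kcal/mol expected, 52.9 kcal/mol found at B3LYP-D3(BJ)/def2-TZVP: off by 0.2 kcal/mol, inside the allowance.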